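The drawn structures settle the substituents on the reacting atoms. In `CC(=O)O[C:4]([CH:5]=[CH2:2])=[CH2:8]`, a chain of four carbons runs C8, C4, C5, C2; an acetoxy group stands on the inner carbon C4, its neighbour C5 bears a hydrogen, and C2 and C8 are methylene ends. In `O=C[C:3](F)=[CH2:6]`, C3 carries a fluorine atom and a formyl group, and C6 is a methylene end.

Read as a whole, the step is drawn as `CC(=O)O[C:4]([CH:5]=[CH2:2])=[CH2:8].O=C[C:3](F)=[CH2:6]>>CC(=O)O[C:4]1=[CH:5][CH2:2][CH2:6][C@@:3](F)(C=O)[CH2:8]1`. As drawn, from left to right, this step is a Diels-Alder reaction. The new bonds are C2-C6 and C8-C3, and the product holds a six-membered ring with fluorine and formyl on C3 and acetoxy on C4. C5-C4 rises to a double bond; C2-C5, C4-C8 and C6-C3 each drop to a single bond.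

At the saddle point the reacting atoms form a ring of six atoms, and its shape is endo, with formyl as the reference group, and s-cis. This saddle point and the minima on both sides were optimised at B3LYP-D3(BJ)/def2-SVP; each further level is a single point on those geometries. How high does the saddle point stand above the separated molecules at each level? How large is the difference between one level and another?

Here the level is B3LYP-D3(BJ)/def2-SVP in the gas phase, energies are told in electronic energy and a barrier is measured from the separated molecules, save where something else is named. Taking the single points in turn, in electronic energy in the gas phase, the change from B3LYP-D3(BJ)/def2-SVP to PBE0-D3(BJ)/def2-TZVP//B3LYP-D3(BJ)/def2-SVP raises the barrier, counted from the separated molecules, by 1.4 kcal/mol. For the remaining single-point level, in electronic energy in the gas phase, the change from B3LYP-D3(BJ)/def2-SVP to ωB97X-D/6-311+G(d,p)//B3LYP-D3(BJ)/def2-SVP raises the barrier, counted from the separated molecules, by 7.1 kcal/mol. As for the heights themselves, level after level on the same structures (the saddle point and the minima on both sides, from B3LYP-D3(BJ)/def2-SVP), the barrier in electronic energy above the separated molecules in the gas phase reads 8.2 kcal/mol at B3LYP-D3(BJ)/def2-SVP, 9.6 kcal/mol at PBE0-D3(BJ)/def2-TZVP and 15.3 kcal/mol at ωB97X-D/6-311+G(d,p).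

Now the reaction energies, which compare the ring product with its two starting molecules. For this pair of sides, the calculation finds a reaction energy of -48.5 kcal/mol at B3LYP-D3(BJ)/def2-SVP in the gas phase, in electronic energy, between the separate, relaxed molecules of the two sides. The first single-point level yields a reaction energy of -53.6 kcal/mol at PBE0-D3(BJ)/def2-TZVP//B3LYP-D3(BJ)/def2-SVP in the gas phase, in electronic energy, between the separate, relaxed molecules of the two sides. The remaining one yields a reaction energy of -52.2 kcal/mol at ωB97X-D/6-311+G(d,p)//B3LYP-D3(BJ)/def2-SVP in the gas phase, in electronic energy, between the separate, relaxed molecules of the two sides.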